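The question is how high the barrier of the step `C[N:5]=[N+:6]=[N-:3].CC(C)O[CH:2]=[C:1](C)C>>CC(C)O[C@@H:2]1[N:3]=[N:6][N:5](C)[C:1]1(C)C` stands at each level of theory applied to its structures.

On the azide, N5 carries a methyl group, N6 is the central nitrogen and N3 is the terminal one. On the alkene, C1 carries two methyl groups, while C2 carries a hydrogen and the oxygen of the isopropoxy group. The step drawn here, read from left to right, is a 1,3-dipolar cycloaddition of an azide to an alkene. The drawing asks for two new bonds: N5-C1 forms between the nitrogen with the methyl group and the carbon with two methyl groups, and N3-C2 forms between the terminal nitrogen and the carbon with the oxygen. In the same step N5-N6 drops to a single bond, and C1-C2 drops to a single bond.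

The saddle point, where the reacting atoms form a ring of five atoms, and the minima on both sides were optimised at B3LYP-D3(BJ)/def2-SVP. Every other level is a single point on those geometries. How high is the barrier at the level of the geometry, and how far does the number differ once the level changes and the structures stay as they are?

Energies are given in electronic energy at B3LYP-D3(BJ)/def2-SVP in the gas phase and a barrier is counted from the separated molecules, unless something else is named. For the level of the geometry, the calculation finds a 15.6 kcal/mol barrier at B3LYP-D3(BJ)/def2-SVP in the gas phase, in electronic energy, above the separated molecules. The step as a whole comes out with a reaction energy of -28.4 kcal/mol at B3LYP-D3(BJ)/def2-SVP in the gas phase, in electronic energy, between the separate, relaxed molecules of the two sides.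

What does a change of basis set do to these numbers? The next two levels keep the functional of the geometry and change the basis set. The first of them assigns the step a 15.1 kcal/mol barrier at B3LYP-D3(BJ)/6-31G(d)//B3LYP-D3(BJ)/def2-SVP in the gas phase, in electronic energy, above the separated molecules. For the two sides of the reaction it computes a reaction energy of -29.1 kcal/mol at B3LYP-D3(BJ)/6-31G(d)//B3LYP-D3(BJ)/def2-SVP in the gas phase, in electronic energy, between the separate, relaxed molecules of the two sides. From B3LYP-D3(BJ)/def2-SVP to B3LYP-D3(BJ)/6-31G(d)//B3LYP-D3(BJ)/def2-SVP the barrier, counted from the separated molecules, moves by 0.5 kcal/mol: the two values count as about the same; both barriers are in electronic energy in the gas phase.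

The second of them assigns the step a 19.9 kcal/mol barrier at B3LYP-D3(BJ)/def2-TZVP//B3LYP-D3(BJ)/def2-SVP in the gas phase, in electronic energy, above the separated molecules. For the two sides it computes a reaction energy of -20.9 kcal/mol at B3LYP-D3(BJ)/def2-TZVP//B3LYP-D3(BJ)/def2-SVP in the gas phase, in electronic energy, between the separate, relaxed molecules of the two sides. From B3LYP-D3(BJ)/def2-SVP to B3LYP-D3(BJ)/def2-TZVP//B3LYP-D3(BJ)/def2-SVP the barrier, counted from the separated molecules, rises by 4.3 kcal/mol; both barriers are in electronic energy in the gas phase.

What remains is a change of functional, with the basis set of the level just taken. Here the step has a 24.7 kcal/mol barrier at ωB97X-D/def2-TZVP//B3LYP-D3(BJ)/def2-SVP in the gas phase, in electronic energy, above the separated molecules. Its two sides stand at a reaction energy of -28.4 kcal/mol at ωB97X-D/def2-TZVP//B3LYP-D3(BJ)/def2-SVP in the gas phase, in electronic energy, between the separate, relaxed molecules of the two sides. From B3LYP-D3(BJ)/def2-SVP to ωB97X-D/def2-TZVP//B3LYP-D3(BJ)/def2-SVP the barrier, counted from the separated molecules, rises by 9.1 kcal/mol; both barriers are in electronic energy in the gas phase.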